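Let's put the reaction on the board: `CC[C:9]#[N+:7][CH2-:8].C/[CH:4]=[CH:3]/C=O>>CC[C:9]1=[N:7][CH2:8][C@H:3](C=O)[C@H:4]1C`. Which bonds have to be made, and which have to go? Two bonds form, C9-C4 and C8-C3. Nothing breaks as drawn; C4-C3 drops to a single bond.

Now look at the partner on the left. What do you see? A chain of three heavy atoms: C9, N7 and C8. C9 carries an ethyl group and a triple bond to N7, N7 bears a formal plus charge, and C8 is a methylene end with a formal minus charge. And the other partner? You have a four-carbon aldehyde with a double bond between C4 and C3, drawn trans. C4 carries a methyl group and C3 carries the formyl group.

Which end goes to which? Read it off the product. C9, the carbon with the ethyl group, joins C4, the carbon with the methyl group. C8, the methylene end, joins C3, the carbon with the formyl group.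

What do you get? The product is a five-membered ring holding one nitrogen. Walk round it and you meet C9, N7, C8, C3 and C4, and then you are back at C9. The triple bond of the chain appears in the product as a double bond, still between the same two atoms, and the ethyl group stays on C9. The formal charges are gone from the drawing. C3 and C4 each keep one hydrogen and are drawn as stereocentres. The carbon-oxygen double bond of the formyl group stands in both structures as drawn.

How many steps do you need? Both new bonds form in the same step, through one saddle point, at which the carbonyl of the formyl group lies s-trans to the reacting C4-C3 double bond. How high is that saddle point?

Energies are electronic, at B3LYP-D3(BJ)/def2-SVP; the barrier is counted from the complex of the two partners; each number in a solvent rests on single points at the gas-phase geometries and is set against the gas phase; 0.5 kcal/mol or less counts as about the same. For this step the calculation finds a barrier of 4.5 kcal/mol in the gas phase. For acetonitrile, the conductor-like model lowers the barrier by 2.4 kcal/mol; SMD lowers it by 1.4 kcal/mol. For toluene, the conductor-like model lowers the barrier by 1.2 kcal/mol; SMD lowers it by 0.6 kcal/mol. Of the two solvents in the conductor-like model, acetonitrile gives the lower barrier, by 1.2 kcal/mol. By charge is meant the IAO charge. The labelled atoms are C9, N7 and C8 of the chain and C4 and C3 of the aldehyde as drawn: at them C9-C4 and C8-C3 form and C4-C3 drops to a single bond. The labelled atoms bear about as much charge, whatever its sign, at the transition state as at the reactant end of the path. In every 100 steps computed alike whose labelled atoms bear about as much charge, signs aside, at the transition state, acetonitrile in the conductor-like model lowers the barrier in 48, raises it in 17 and leaves it about the same in 35: this step belongs to the 48 with the lower barrier; in SMD acetonitrile lowers this step's barrier.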